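`FC(F)(F)[C:8]#[N+:2][O-:6].[CH2:7]=[S:5]`

Bonds to track, by label: C8-S5, O6-C7, C8-N2 and S5-C7, all in `FC(F)(F)[C:8]#[N+:2][O-:6].[CH2:7]=[S:5]>>FC(F)(F)[C:8]1=[N:2][O:6][CH2:7][S:5]1`. As drawn, from left to right, this step is a 1,3-dipolar cycloaddition of a nitrile oxide to a thiocarbonyl group.

Two molecules stand on the left. The nitrile oxide `[O-:6][N+:2]#[C:8]C(F)(F)F` has C8 as its nitrile carbon, and C8 carries the trifluoromethyl group; N2 bears the formal plus charge and O6 the formal minus charge. The partner `[CH2:7]=[S:5]` is thioformaldehyde: a methylene end, C7, doubly bonded to S5. One neutral molecule stands on the right, `FC(F)(F)[C:8]1=[N:2][O:6][CH2:7][S:5]1`, with a five-membered ring made of C8, N2, O6, C7 and S5. Two bonds form: C8-S5 joins the nitrile carbon to sulfur, and O6-C7 joins the oxygen to the methylene carbon. No bond is gone outright. S5-C7 drops to a single bond, and C8-N2, drawn triple on the left, is drawn double on the right. The formal charges on N2 and O6 are absent from the product as drawn.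

For both reaction energies the reactant side's energy is taken off the product side's: a difference between the separate, relaxed molecules of the two sides; throughout this class two molecules become one; energies, geometries and harmonic frequencies alike come from B3LYP-D3(BJ)/def2-SVP, gas phase; 298.15 K, every species an ideal gas at 1 atm. This step's reaction energy is -46.1 kcal/mol in electronic energy and -29.1 kcal/mol in free energy: a correction of +17.0 kcal/mol. Two molecules end as one, so free motion has turned into vibration: the entropy term alone comes to +14.3 kcal/mol; zero-point energy and thermal enthalpy make up the other +2.7 kcal/mol of the correction. Over 22,021 computed steps of every class in which two molecules become one (up to 28 non-hydrogen atoms), the median of the corrections is +18.1 kcal/mol and four in five fall between +16.1 kcal/mol and +19.7 kcal/mol; where no class is known, add 18.1 kcal/mol to the electronic reaction energy and keep a margin of 2.0 kcal/mol. That margin comes from the classes counted, most of them cycloadditions, and does not hold for every class: many steps that join two molecules add only about 15 kcal/mol. Set apart as this class, 71 counted steps show a median correction of +16.5 kcal/mol, with +15.3 kcal/mol to +18.0 kcal/mol for four in five; this step lies inside that range. For a further step of the class: add 16.5 kcal/mol to its electronic reaction energy to obtain the one in free energy; margin 1.5 kcal/mol (how far that range reaches from its median); it is the correction's spread that the margin measures: how accurate the reaction energy is at this level is another matter. Here the rule by the count of molecules yields -28.0 kcal/mol and the calculation -29.1 kcal/mol: a gap of 1.1 kcal/mol, inside that rule's margin of 2.0 kcal/mol. Worked with the class's median, -46.1 kcal/mol plus 16.5 kcal/mol comes to -29.6 kcal/mol, 0.5 kcal/mol from the computed -29.1 kcal/mol, inside the class's margin of 1.5 kcal/mol; the nearer estimate is the class's. This step's electronic reaction energy is better taken from ωB97M-V/def2-TZVP, which on the same geometries gives -54.5 kcal/mol.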